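In `N/[N:7]=[C:3](N)/[CH:9]=[CH:2]\N>>N[N:7]1[C:3]2(N)[CH:9]1[CH:2]2N`, amino groups sit on N7, C3 and C2, and C9, which bears one hydrogen, stands next to both C3 and C2. This step is classed by the bonds that change in it: a carbon-carbon bond forms, a carbon-nitrogen bond forms, a carbon-carbon double bond becomes a single bond and a carbon-nitrogen double bond becomes a single bond; the other members are steps that start from one molecule, taken from a public data set and computed anew, that share this pattern. The sorting looks at the changing bonds and at which of them share an atom, at nothing beyond in the molecule; the members hold up to 9 non-hydrogen atoms.

What is the reactant? It is an open chain of the four atoms N7, C3, C9 and C2, with a carbon-nitrogen double bond between C3 and N7 and a carbon-carbon double bond between C9 and C2. The atoms C3 and C9 are directly bonded, and this links the two double bonds along the chain. C2 bears a hydrogen beside its amino group, while C3 bears no hydrogen.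

Which bonds change? C3-C2 forms between the carbon of the first double bond and the far end of the chain. C9-N7 forms between the other end of the chain and the inner carbon of the second double bond. C9-C2 drops to a single bond, and C3-N7 drops to a single bond.

What is new in the product? Two rings of three atoms now share C3 and C9: one closes through N7, the other through C2. N7 now bears its amino group and two ring carbons, C3 its amino group and three ring atoms, C9 one hydrogen and three ring atoms, and C2 one hydrogen, its amino group and two ring carbons.

The geometries come from B3LYP-D3(BJ)/def2-SVP; the barriers, electronic energies in the gas phase, count from the minimum at the reactant end of the path. From M06-2X/def2-TZVP to ωB97M-V/def2-TZVP this step's barrier goes from 89.2 kcal/mol to 87.7 kcal/mol: by -1.5 kcal/mol. The class's own record, 91 steps computed alike: a median move of -1.3 kcal/mol, eight of ten from -2.8 kcal/mol to +0.5 kcal/mol: this step lies inside that span. Here the allowance outweighs the class's median move, -1.3 kcal/mol; for a next step of this class computed alike, add the class's median to its barrier at M06-2X/def2-TZVP and allow 1.8 kcal/mol either way for the barrier at ωB97M-V/def2-TZVP: in the class itself that held for eight of ten or more of the steps. With nothing added this step's barriers at M06-2X/def2-TZVP and at ωB97M-V/def2-TZVP lie 1.5 kcal/mol apart; the class's median added gives a sum of 87.9 kcal/mol, 0.2 kcal/mol away: within the allowance. This step is one of the 91 steps counted.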